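`COC(=O)c1ccc(/[CH:5]=[CH:7]/[O:1][CH2:2][CH:9]=[CH2:8])cc1`

C5-C8 has to form and O1-C2 has to break, and these two changes carry the ether `COC(=O)c1ccc(/[CH:5]=[CH:7]/[O:1][CH2:2][CH:9]=[CH2:8])cc1` into the aldehyde `COC(=O)c1ccc([C@H:5]([CH2:8][CH:9]=[CH2:2])[CH:7]=[O:1])cc1`. In the same step, C7-O1 rises to a double bond and C2-C9 rises to a double bond, while C5-C7 drops to a single bond and C9-C8 drops to a single bond. The reactant is built on a benzene ring of six carbons with two groups in opposite positions: a methyl ester group and the carbon C5. C5 holds one hydrogen and is double-bonded to C7, which holds one hydrogen and the ether oxygen O1. As drawn, the benzene ring and O1 stand trans across this double bond. O1 is joined to the methylene carbon C2, and C2 is joined to C9, which holds one hydrogen and is double-bonded to the methylene end C8. The atoms C5, C7, O1, C2, C9 and C8 make a chain of six with C5 and C8 at its ends, and at the transition state they form a ring of six atoms in the shape of a chair. The benzene ring is the one group on these six atoms besides hydrogen, and the ester group stands on that ring. No hydrogen moves, and reactant and product are isomers. The reactant has no stereocentre. In the product, C5 is a stereocentre that bears its hydrogen, the benzene ring, C7 and C8. C7 is the carbon of the aldehyde group, with O1 as its oxygen. C8 is a methylene group between C5 and C9, and C2 is the methylene end of a terminal alkene. The benzene ring stays on C5, with the methyl ester group still in the opposite ring position.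

This reaction's class has a card, which rests on 53 reactions of our own computing; each is, as drawn, a Claisen-type [3,3]-sigmatropic rearrangement of an allyl vinyl or allyl aryl ether, sulfide or amine, and has a path that joins its two ends; all of them are computed here along the path that passes through a chair-shaped saddle point, start from a 1-substituted allyl vinyl ether, and vary in the (E) group on the end carbon of the vinyl part. At ωB97M-V/def2-TZVP//B3LYP-D3(BJ)/def2-SVP in the gas phase, all energies are electronic; a barrier counts from the minimum at the reactant end of the path. Eight of ten barriers of the card lie between 28.3 kcal/mol and 32.2 kcal/mol; the median is 30.5 kcal/mol. As an estimate for a member left out, the median of the others has a mean absolute error of 1.0 kcal/mol; for 79% of the members it lies within two kcal/mol. For this reaction the estimate, the median of the other members, is 30.5 kcal/mol. Computed for this reaction itself, the barrier is 30.7 kcal/mol. This barrier lies inside the span in which eight of ten of the card's barriers lie. The estimate missed by 0.2 kcal/mol, too low; that is smaller than the card's mean error of 1.0 kcal/mol. At the saddle point, C5-C8 measures 2.35 Å to 2.40 Å in eight of ten of the card's reactions, 2.36 Å by the card's estimate and 2.39 Å in the calculation; O1-C2 measures 1.92 Å to 1.98 Å in eight of ten of the card's reactions, 1.95 Å by the card's estimate and 1.97 Å in the calculation. Judged by how far the bond changes have come, the transition state is central.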